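Start with the drawn structures and ask what sits on each reacting atom. In `C/[N:3]=[N+:1](\C)[N-:8]c1ccc(F)cc1`, N3 carries a methyl group, N1 carries a methyl group and the formal positive charge, and N8 carries the formal negative charge and a fluorophenyl ring. In `C[C:5]#[CH:9]`, C5 carries a methyl group and C9 carries a hydrogen. What do you get when the two meet? The step reads `C/[N:3]=[N+:1](\C)[N-:8]c1ccc(F)cc1.C[C:5]#[CH:9]>>C[N:3]1[N:1](C)[N:8](c2ccc(F)cc2)[CH:9]=[C:5]1C`.

As drawn, from left to right, this step is a 1,3-dipolar cycloaddition of an azimine to an alkyne.

Which bonds change? N3-C5 forms, N8-C9 forms, and N3-N1 drops to a single bond. The product is a ring of five atoms: three nitrogens and two carbons.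

How high should the barrier be? The forecaster reasoned that the negative charge on N8 would spread into the fluorophenyl ring. The forecaster argued that N8 would have to give up that conjugation to bond to C9. The forecaster assumed that propyne would bring no strong polarisation to lower the barrier. The forecaster concluded that a dipole this comfortable would raise the barrier somewhat.

And the energy of the whole step? The forecaster expected a clearly exothermic step from turning a triple bond into a double bond plus two sigma bonds. The forecaster reasoned that lone pairs on three adjacent nitrogens would repel one another. The forecaster also expected the aryl conjugation at N8 to be partly lost in the product.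

So what does the calculation say? The level is ωB97M-V/def2-TZVP//B3LYP-D3(BJ)/def2-SVP in the gas phase and the energies are given in electronic energy, unless something else is named; a barrier is counted from the separated molecules. For this saddle point it arrives at an 18.5 kcal/mol barrier in electronic energy above the separated molecules at ωB97M-V/def2-TZVP//B3LYP-D3(BJ)/def2-SVP in the gas phase. The blind forecast of 17.0 kcal/mol for the barrier in electronic energy above the separated molecules at ωB97M-V/def2-TZVP//B3LYP-D3(BJ)/def2-SVP in the gas phase lies 1.5 kcal/mol under the calculated value and counts as a hit.

Is that the only number you can call the barrier? Zero-point energy is the vibrational energy a molecule keeps even at absolute zero. With that term in place you get a 19.5 kcal/mol barrier in electronic energy with zero-point energy above the separated molecules at ωB97M-V/def2-TZVP//B3LYP-D3(BJ)/def2-SVP in the gas phase. Next in line stands an 18.9 kcal/mol barrier in enthalpy above the separated molecules at ωB97M-V/def2-TZVP//B3LYP-D3(BJ)/def2-SVP in the gas phase. Free energy brings a 31.3 kcal/mol barrier in free energy (harmonic, 1 atm) above the separated molecules at ωB97M-V/def2-TZVP//B3LYP-D3(BJ)/def2-SVP in the gas phase. Change the treatment of the low modes and you have a 31.7 kcal/mol barrier in free energy (low modes after Grimme, 1 atm) above the separated molecules at ωB97M-V/def2-TZVP//B3LYP-D3(BJ)/def2-SVP in the gas phase. Switch the standard state and you arrive at a 29.4 kcal/mol barrier in free energy (harmonic, 1 M) above the separated molecules at ωB97M-V/def2-TZVP//B3LYP-D3(BJ)/def2-SVP in the gas phase. With both changes in place, the figure is a 29.8 kcal/mol barrier in free energy (low modes after Grimme, 1 M) above the separated molecules at ωB97M-V/def2-TZVP//B3LYP-D3(BJ)/def2-SVP in the gas phase.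

Now keep the geometries and vary the level. With the saddle point and the minima on both sides kept as optimised at B3LYP-D3(BJ)/def2-SVP, the barrier in electronic energy above the separated molecules in the gas phase comes to 15.1 kcal/mol at B3LYP-D3(BJ)/def2-SVP, 14.1 kcal/mol at B3LYP-D3(BJ)/6-31G(d), 19.6 kcal/mol at M06-2X/def2-TZVP, 14.0 kcal/mol at PBE0-D3(BJ)/def2-SVP and 18.5 kcal/mol at ωB97M-V/def2-TZVP. Take the shifts one at a time: set against B3LYP-D3(BJ)/def2-SVP, B3LYP-D3(BJ)/6-31G(d)//B3LYP-D3(BJ)/def2-SVP lowers the barrier, counted from the separated molecules, by 1.1 kcal/mol, both in electronic energy in the gas phase. Next, set against B3LYP-D3(BJ)/def2-SVP, M06-2X/def2-TZVP//B3LYP-D3(BJ)/def2-SVP raises the barrier, counted from the separated molecules, by 4.5 kcal/mol, both in electronic energy in the gas phase. Finally, set against B3LYP-D3(BJ)/def2-SVP, PBE0-D3(BJ)/def2-SVP//B3LYP-D3(BJ)/def2-SVP lowers the barrier, counted from the separated molecules, by 1.1 kcal/mol, both in electronic energy in the gas phase.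

Where does the step lead? The path ends with a reaction energy of -43.2 kcal/mol in electronic energy between the minima at the two ends of the path at ωB97M-V/def2-TZVP//B3LYP-D3(BJ)/def2-SVP in the gas phase. Beside that stands a reaction energy of -40.1 kcal/mol in electronic energy between the minima at the two ends of the path at B3LYP-D3(BJ)/def2-SVP in the gas phase. The separate molecules show a reaction energy of -55.9 kcal/mol in electronic energy between the separate, relaxed molecules of the two sides at ωB97M-V/def2-TZVP//B3LYP-D3(BJ)/def2-SVP in the gas phase. The blind forecast of -38.0 kcal/mol for the reaction energy in electronic energy between the separate, relaxed molecules of the two sides at ωB97M-V/def2-TZVP//B3LYP-D3(BJ)/def2-SVP in the gas phase lies 17.9 kcal/mol over the calculated value.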